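The forecaster thought that an alkyne with a nitro group on one end and a trifluoromethyl group on the other should be about as electron-poor as an alkyne can be. Let us put on the board what it was looking at: `Br[C:5]([CH:2]=[CH2:9])=[CH2:4].O=[N+]([O-])[C:1]#[C:8]C(F)(F)F>>O=[N+]([O-])[C:1]1=[C:8](C(F)(F)F)[CH2:9][CH:2]=[C:5](Br)[CH2:4]1`. The step drawn here, read from left to right, is a Diels-Alder reaction with an alkyne as the dienophile. Partner A is `[CH2:9]=[CH:2][C:5](=[CH2:4])Br`, which bears C2, C4, C5 and C9, and partner B is `O=[N+]([O-])[C:1]#[C:8]C(F)(F)F`, which bears C1 and C8.

We read the drawing atom by atom, unhurried. The nitro group sits on C1, the trifluoromethyl group sits on C8, and the bromine sits on C5. In partner A, C5 carries the methylene end C4, and C2 links C5 to the other methylene end, C9. Two new bonds form, C9-C8 and C4-C1, and the drawn product is a six-membered ring. In the drawing C2-C5 rises to a double bond, while C9-C2 and C5-C4 drop to single bonds. The triple bond C8-C1 ends up double.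

Now we follow the reasoning from those structures. The forecaster reasoned that the two groups on partner B should push its empty orbital very low. It expected the barrier to sit well below that of an unactivated pair. It judged that the bromine on C5 should nudge the polarity and do little else. The forecaster reasoned that bringing two molecules together should cost translational and rotational freedom. That cost would come on top of the electronic barrier.

For the two forming bonds the forecaster expected different lengths. It reasoned that C8 should be the strongly electrophilic site, because negative charge gathering on C1 as C8 is attacked would spread onto the oxygens of the nitro group. The trifluoromethyl group on C8 was thought to add to this. C9-C8 should thus be the shorter forming bond, and C4-C1 should be the longer one. The forecaster reasoned that trading a triple bond and two double bonds for a ring with two new single bonds should make the step strongly exergonic. From there it concluded that the transition state should come early, with both forming bonds still long.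

Now we open the calculation and take the same questions in turn. The saddle point carries a single imaginary frequency of 294i cm-1, and along the path the bonds change in one stage. Let us measure the new bond at C8 here, where the optimised structure has C9-C8 measuring 2.43 Å at the transition state. The forecast of 2.14 Å for C9-C8 proved 0.29 Å too short. Across the ring we read C4-C1 measuring 2.36 Å. The forecast of 2.38 Å for C4-C1 proved 0.02 Å too long, which counts as a hit. Side by side, C4-C1 at the transition state, 2.36 Å, is shorter than C9-C8, 2.43 Å. For scale, we write next to them C9-C8 measuring 1.51 Å at the product end of the path and C4-C1 measuring 1.50 Å.

Lengths alone leave us wanting a measure of bonding, and here is the one we use: by bond order is meant the Wiberg bond order in the IAO basis, by charge the IAO charge, at B3LYP-D3(BJ)/def2-SVP. How far have the new bonds come? The structure has a C9-C8 bond order of 0.21 at the transition state and a C4-C1 bond order of 0.21. C9-C8 has made 20% of its change in bond order, and C4-C1 has made 21% of its change in bond order. Over the pair, the two forming bonds have made 21% of their change in bond order on average. The blind forecast that the transition state would be early holds: this is an early transition state.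

The comparison of the two bonds comes next on the board: C4-C1 and C9-C8 are about equally far along at the transition state, with a synchronicity of 0.98 at the transition state. Of the stretching of the two forming bonds in the imaginary mode, C9-C8 makes up 43%, and of the stretching of the two forming bonds in the imaginary mode, C4-C1 makes up 57%. Inside partner A the same structure shows a C2-C5 bond order of 1.24 at the transition state, a C9-C2 bond order of 1.65 and a C5-C4 bond order of 1.61. Inside partner B stands a C8-C1 bond order of 2.47.

Charge is the next thing we write up. Partner A has given up 0.19 e of charge at the transition state, and partner B has taken up 0.19 e of charge at the transition state. Beside that we place the frontier orbitals, with the HOMO of partner A at -6.8 eV at B3LYP-D3(BJ)/def2-SVP and the LUMO of partner B at -3.7 eV at B3LYP-D3(BJ)/def2-SVP. Pairing them both ways, the gap from the HOMO of partner B to the LUMO of partner A at B3LYP-D3(BJ)/def2-SVP, 7.6 eV, is larger than the gap from the HOMO of partner A to the LUMO of partner B at B3LYP-D3(BJ)/def2-SVP, 3.0 eV.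

That leaves the energies, so we fix our convention on the board. What follows is free energy (harmonic, 1 atm) at ωB97X-D/def2-TZVP on geometries from B3LYP-D3(BJ)/def2-SVP in the gas phase, with each barrier counted from the separated molecules, wherever nothing else is named. Over the whole step the calculation gives a -64.4 kcal/mol reaction energy at ωB97X-D/def2-TZVP//B3LYP-D3(BJ)/def2-SVP in the gas phase, in free energy (harmonic, 1 atm), between the separate, relaxed molecules of the two sides. What does reaching the saddle point cost? The electronic distortion energy of partner A at B3LYP-D3(BJ)/def2-SVP in the gas phase, 10.6 kcal/mol, and that of partner B, 10.7 kcal/mol, are about the same. Against this stands an electronic interaction energy of -16.8 kcal/mol between the two distorted partners at the transition state at B3LYP-D3(BJ)/def2-SVP in the gas phase. The 10.6 kcal/mol of electronic energy to distort partner A, the 10.7 kcal/mol of electronic energy to distort partner B and the electronic interaction energy of -16.8 kcal/mol between them add up to the barrier of 4.5 kcal/mol in electronic energy above the separated molecules at B3LYP-D3(BJ)/def2-SVP in the gas phase. The figure we have been working toward is a barrier of 25.5 kcal/mol at ωB97X-D/def2-TZVP//B3LYP-D3(BJ)/def2-SVP in the gas phase, in free energy (harmonic, 1 atm), above the separated molecules. The blind forecast of 23.0 kcal/mol for the barrier in free energy (harmonic, 1 atm) above the separated molecules at ωB97X-D/def2-TZVP//B3LYP-D3(BJ)/def2-SVP in the gas phase proved 2.5 kcal/mol too low.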